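`C=C[C:6]#[N+:9][O-:8].C=CCN1C(=O)[CH:3]=[CH:5]C1=O`

Groups first, as drawn. One molecule is a nitrile oxide: C6 carries a vinyl group and a triple bond to N9, N9 carries a formal plus charge, and O8, bonded to N9, carries a formal minus charge. The other molecule is an imide with an allyl group on its nitrogen. Its ring has five atoms: that nitrogen, two carbonyl carbons, and the alkene pair C3 and C5. Each of C3 and C5 bears one hydrogen and stands next to a carbonyl carbon. The whole step as drawn: `C=C[C:6]#[N+:9][O-:8].C=CCN1C(=O)[CH:3]=[CH:5]C1=O>>C=CCN1C(=O)[C@H:3]2[C:6](C=C)=[N:9][O:8][C@H:5]2C1=O`. The step drawn here, read from left to right, is a 1,3-dipolar cycloaddition of a nitrile oxide to an alkene. Two bonds form: C6-C3 joins the carbon end of the nitrile oxide to one alkene carbon, and O8-C5 joins its oxygen end to the other. C6-N9 drops to a double bond, and C3-C5 drops to a single bond. The formal charges on N9 and O8 are gone on the right-hand side. The vinyl group on C6, the allyl group on nitrogen and both carbonyl groups are drawn unchanged on the two sides. What is new in the product is a second five-membered ring, made of C3, C6, N9, O8 and C5, which shares C3-C5 with the imide ring. In it C6 bears the vinyl group and a double bond to N9, C3 bears a hydrogen and C6, and C5 bears a hydrogen and O8. On geometries from B3LYP-D3(BJ)/def2-SVP throughout: electronic energies in the gas phase, with barriers from the complex of the two partners. The two molecules first bind to a complex that lies 6.7 kcal/mol below them at M06-2X/def2-TZVP; from the separated molecules the saddle point stands at 10.5 kcal/mol: the barriers here count from the complex, where the climb starts. 17.2 kcal/mol at M06-2X/def2-TZVP, 14.6 kcal/mol at ωB97M-V/def2-TZVP: this step's barrier moves by -2.6 kcal/mol between the two. Eight of ten of the 1,474 steps of its class computed alike show a move between -3.3 kcal/mol and -1.8 kcal/mol, with a median of -2.7 kcal/mol: this step lies inside that span. For a next step of this class computed alike: add the class's median to the barrier at M06-2X/def2-TZVP and allow for 0.9 kcal/mol: in eight of ten or more of these steps the sum lay that near the barrier at ωB97M-V/def2-TZVP. For this step too the sum came within the allowance: 14.5 kcal/mol, 0.1 kcal/mol from its barrier at ωB97M-V/def2-TZVP; with nothing added the two barriers lie 2.6 kcal/mol apart; this step is one of the 1,474 steps counted.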